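`c1cc(-[c:1]2[n:10][n:8][cH:3][n:2][n:4]2)co1.[CH:9]#[CH:5]`

In the six-membered ring of the azine, the two carbons stand across from each other: C1 carries a furan ring, bound through one of that ring's carbons, and C3 carries a hydrogen. C1 has N10 and N4 as ring neighbours, and C3 has N8 and N2. The partner is acetylene, whose carbons C9 and C5 each carry one hydrogen. The reaction as drawn is `c1cc(-[c:1]2[n:10][n:8][cH:3][n:2][n:4]2)co1.[CH:9]#[CH:5]>>c1cc([C@@:1]23[N:10]=[N:8][C@@H:3]([N:2]=[N:4]2)[CH:9]=[CH:5]3)co1`. The step drawn here, read from left to right, is a Diels-Alder reaction of an azine with an alkyne.

Two bonds form, C3-C9 and C1-C5, and the product is a bridged ring system with C1 and C3 at the bridgeheads. C9-C5, drawn triple in the reactant, is drawn double in the product. N2-N4 rises to a double bond, as does N8-N10, while C3-N2, N4-C1, C3-N8 and N10-C1 each drop to a single bond.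

The saddle point and the minima on both sides were optimised at B3LYP-D3(BJ)/def2-SVP, and every other level here is a single point on those geometries. How high is the barrier at each level? What reaction energy belongs to each? How large is the shift against the geometry's own level?

The setting, unless another is named: electronic energy, B3LYP-D3(BJ)/def2-SVP, the gas phase, with a barrier measured from the separated molecules. On the optimised structures, the calculation gives a barrier of 15.2 kcal/mol at B3LYP-D3(BJ)/def2-SVP in the gas phase, in electronic energy, above the separated molecules. The first single point on those structures comes to a barrier of 17.4 kcal/mol at B3LYP-D3(BJ)/def2-TZVP//B3LYP-D3(BJ)/def2-SVP in the gas phase, in electronic energy, above the separated molecules. For the third level, the figure is a barrier of 20.5 kcal/mol at ωB97X-D/def2-TZVP//B3LYP-D3(BJ)/def2-SVP in the gas phase, in electronic energy, above the separated molecules.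

Now the reaction energies. The geometry's own level yields a reaction energy of -36.3 kcal/mol at B3LYP-D3(BJ)/def2-SVP in the gas phase, in electronic energy, between the separate, relaxed molecules of the two sides. The first single point has a reaction energy of -32.6 kcal/mol at B3LYP-D3(BJ)/def2-TZVP//B3LYP-D3(BJ)/def2-SVP in the gas phase, in electronic energy, between the separate, relaxed molecules of the two sides. The third level has a reaction energy of -35.5 kcal/mol at ωB97X-D/def2-TZVP//B3LYP-D3(BJ)/def2-SVP in the gas phase, in electronic energy, between the separate, relaxed molecules of the two sides.

That leaves the shifts in the barrier. For the first single point, from B3LYP-D3(BJ)/def2-SVP to B3LYP-D3(BJ)/def2-TZVP//B3LYP-D3(BJ)/def2-SVP the barrier, counted from the separated molecules, rises by 2.2 kcal/mol; both barriers are in electronic energy in the gas phase. For the third level, from B3LYP-D3(BJ)/def2-SVP to ωB97X-D/def2-TZVP//B3LYP-D3(BJ)/def2-SVP the barrier, counted from the separated molecules, rises by 5.3 kcal/mol; both barriers are in electronic energy in the gas phase.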